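`N[c:1]1n[c:5](N)[nH:2][c:4]1N`

The reactant is an imidazole with an amino group on each ring carbon, C1, C4 and C5; N2, between C4 and C5, carries the ring's one hydrogen, and the other ring nitrogen, which has no label, links C5 to C1. Drawn with its labels, the step is `N[c:1]1n[c:5](N)[nH:2][c:4]1N>>[H]/[N:2]=[C:4](\N)[C@@:1]1(N)N=[C:5]1N`. A carbon-carbon bond forms, an aromatic carbon-nitrogen bond breaks, two aromatic carbon-nitrogen bonds become double bonds, an aromatic carbon-carbon bond becomes a single bond and an aromatic carbon-nitrogen bond becomes a single bond: this pattern the step shares with the other members of its class, steps that start from one molecule, all from two public data sets, all recomputed at one level. The sorting looks at the changing bonds and at which of them share an atom, at nothing beyond in the molecule; the members hold up to 9 non-hydrogen atoms. A new bond forms between C5 and C1, the two carbons that flank the unlabelled nitrogen. N2-C5 breaks, which opens the five-membered ring. C4-C1 drops to a single bond, and N2-C4 rises to a double bond. At the saddle point the reacting atoms C1, C4, N2 and C5 form a ring of four atoms. The product is an azirine, a new three-membered ring of C1, C5 and the unlabelled nitrogen, and that nitrogen is now doubly bonded to C5, which bears an amino group. C1 is now a ring carbon with four single bonds and a defined configuration as drawn; it bears an amino group and C4. C4 stands outside the ring as the carbon of an amidine group, with an amino group and the double bond to N2, which bears one hydrogen. In this class one molecule passes through the saddle point; its barriers here are measured from the minimum at the reactant end of the path, at B3LYP-D3(BJ)/def2-SVP, gas phase, on that level's own geometries and harmonic frequencies. Vibrations keep half a quantum each even at absolute zero: the zero-point energy; its change on the way to the saddle point goes into the barrier. The electronic barrier of this step, 76.6 kcal/mol, becomes 73.6 kcal/mol with zero-point energy: the correction amounts to -3.0 kcal/mol. Counted over 51 of the class's steps, the correction has a median of -3.8 kcal/mol; the middle four fifths reach from -4.5 kcal/mol to -3.1 kcal/mol; the step told here lies over that range. An estimate for a further step of the class: its electronic barrier with 3.8 kcal/mol taken off, give or take 0.7 kcal/mol; at least four counted steps in five bear that out. Tried on this step: 76.6 kcal/mol with 3.8 kcal/mol taken off comes to 72.8 kcal/mol; the calculation gives 73.6 kcal/mol: 0.8 kcal/mol off, outside the margin.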